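Which bonds have to be made and broken in `CC(C)(C)[S@:8](=[O:1])[S:6][CH2:5]c1ccco1>>CC(C)(C)[S:8][OH:1].c1coc([CH:5]=[S:6])c1`, and how do I get from there to the correction on its reaction energy?

H5-O1 has to form, and H5-C5 and S6-S8 have to break. The step drawn here, read from left to right, is a syn elimination of a thiosulfinate over five centres, giving a thiocarbonyl compound and a sulfenic acid.

The left side holds one molecule, the thiosulfinate `CC(C)(C)[S@:8](=[O:1])[S:6][CH2:5]c1ccco1`. A tert-butyl group stands on S8, which also bears O1 through a drawn double bond and S6 through a single bond. C5 is a methylene carbon between S6 and a furan ring, attached at the ring carbon next to the ring oxygen, and H5 is one of its two hydrogens. Read along this molecule, O1, S8, S6, C5 and H5 make a chain of five atoms, and the new H5-O1 bond joins its two ends. S8 is drawn with a fixed configuration.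

The right side holds two molecules. The sulfenic acid `CC(C)(C)[S:8][OH:1]` contains S8, with the tert-butyl group on it, and O1 now carries the former H5. S8-O1 drops to a single bond. The thiocarbonyl compound `[S:6]=[CH:5]c1ccco1` contains S6 as its thiocarbonyl sulfur, and C5 there bears one hydrogen and the furan ring. C5-S6 rises to a double bond. The drawing of the sulfenic acid marks no configuration at S8.

The class is one in which one molecule becomes two; energies, geometries and harmonic frequencies alike come from B3LYP-D3(BJ)/def2-SVP, gas phase; both reaction energies are differences between the separate, relaxed molecules of the two sides, product side less reactant side; each species counts as an ideal gas at 1 atm, 298.15 K. The electronic reaction energy of this step, 11.5 kcal/mol, becomes -2.2 kcal/mol in free energy: the correction amounts to -13.7 kcal/mol. -12.0 kcal/mol is the entropy term by itself: splitting one molecule into two trades vibration for translation and rotation; the remaining -1.7 kcal/mol of the correction comes from zero-point energy and thermal enthalpy. Class aside, over 8,144 computed steps in which one molecule becomes two, none larger than 24 non-hydrogen atoms, the corrections centre on a median of -15.1 kcal/mol, with four in five between -17.1 kcal/mol and -13.3 kcal/mol; where no class is known, take 15.1 kcal/mol off the electronic reaction energy and keep a margin of 2.0 kcal/mol. That margin comes from the steps counted, most of which lose a small molecule, and does not hold for every class: many steps that split a molecule take off about 18 kcal/mol. In this class by itself 83 steps are counted: a median correction of -14.2 kcal/mol, with four in five from -15.4 kcal/mol to -13.5 kcal/mol; this step lies inside that range. To estimate the reaction energy in free energy of a further step of this class, take 14.2 kcal/mol off its electronic reaction energy and allow 1.2 kcal/mol, that range's farthest reach from its median; neither margin says how accurate a reaction energy is at this level: each measures the spread of the correction. On this step the coarser rule gives -3.6 kcal/mol against -2.2 kcal/mol computed: 1.4 kcal/mol apart, inside the coarser rule's margin of 2.0 kcal/mol. With the class known, 11.5 kcal/mol less 14.2 kcal/mol comes to -2.7 kcal/mol, which leaves 0.5 kcal/mol to the computed -2.2 kcal/mol, inside the class's margin of 1.2 kcal/mol; the nearer estimate is the class's. A basis as small as def2-SVP describes oxidised sulfur poorly. B3LYP-D3(BJ)/def2-SVP puts this step's electronic reaction energy too low: on the same geometries ωB97M-V/def2-TZVP gives +17.3 kcal/mol. In free energy that makes +3.6 kcal/mol, which is uphill, not downhill.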